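`C1CC1[N+:6](=[CH2:1])[O-:8].O=[N+]([O-])/[CH:7]=[CH:9]/C(F)(F)F`

The ring in which the bonds change has five atoms: C1, N6 and O8 from one partner, C7 and C9 from the other. I want both partners written out on the page. The reaction as drawn is `C1CC1[N+:6](=[CH2:1])[O-:8].O=[N+]([O-])/[CH:7]=[CH:9]/C(F)(F)F>>O=[N+]([O-])[C@@H:7]1[O:8][N:6](C2CC2)[CH2:1][C@H:9]1C(F)(F)F`. As drawn, from left to right, this step is a 1,3-dipolar cycloaddition of a nitrone to an alkene.

The nitrone is `[CH2:1]=[N+:6]([O-:8])C1CC1`. N6 carries the cyclopropyl group and the formal plus charge, O8 carries the formal minus charge, and C1 is the methylene end, joined to N6 by the double bond. The alkene is `O=[N+]([O-])/[CH:7]=[CH:9]/C(F)(F)F`. C7 carries the nitro group and C9 carries the trifluoromethyl group.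

Reading the labels across the two partners, C1 has to bond to C9 and O8 has to bond to C7. That makes two new bonds, C1-C9 and O8-C7. C1-N6 drops to a single bond, and C9-C7 drops to a single bond. In the drawn product the ring holds the nitro group on C7, the trifluoromethyl group on C9 and the cyclopropyl group on N6. The calculation follows the exo transition state, taking the nitro group as the reference group.

Three things are open for me: where the transition state sits, how high it stands, and whether the two new bonds change as a pair or one after the other. The ground rules for the numbers come next: unless the sentence names something else, read every energy as electronic energy at B3LYP-D3(BJ)/def2-SVP in the gas phase and every barrier as measured from the complex of the two partners. Charges are IAO charges and bond orders are Wiberg bond orders in the IAO basis.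

Take C1 and C9, then O8 and C7, as the pairs to watch along the path. 2% of the way along the stretch of the path in which the bonds change, the electronic energy at B3LYP-D3(BJ)/def2-SVP in the gas phase lies 2.6 kcal/mol above the complex of the two partners; C1-C9 measures 2.60 Å (bond order 0.10), O8-C7 measures 2.47 Å (0.09).

Where on the path does the transition state lie? 43% of the stretch of the path in which the bonds change lies before the transition state. At the transition state the two forming bonds stand, on average, at 37% of their change in bond order; under 40% counts as early and over 60% as late, so it is early; the per cent of the stretch measures something else, the place on the way.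

How high does it stand? The calculation finds a barrier that comes to 8.9 kcal/mol in electronic energy above the complex of the two partners at B3LYP-D3(BJ)/def2-SVP in the gas phase. Beside it stands a barrier that comes to 12.4 kcal/mol in electronic energy above the complex of the two partners at ωB97M-V/def2-TZVP//B3LYP-D3(BJ)/def2-SVP in the gas phase.

Which of the two new bonds has come further at the transition state? At the transition state, O8-C7 is less advanced than C1-C9.

And do C1-C9 and O8-C7 change together or one after the other? Along the path O8-C7 lags behind C1-C9. C1-C9 reaches half of its change at 44% of the stretch of the path in which the bonds change, and O8-C7 reaches half of its change at 69% of that stretch. Along the path the bonds change in one stage.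

Back to the same two pairs, C1 with C9 and O8 with C7. 74% of the way along the stretch of the path in which the bonds change, the electronic energy at B3LYP-D3(BJ)/def2-SVP in the gas phase lies 1.4 kcal/mol above the complex of the two partners; C1-C9 measures 1.63 Å (bond order 0.86), O8-C7 measures 1.91 Å (0.58). The point at 74% of that stretch is not the path's end: its energy stands 19.9 kcal/mol above the minimum at the product end of the path. The step as a whole carries a -18.5 kcal/mol reaction energy in electronic energy between the minima at the two ends of the path at B3LYP-D3(BJ)/def2-SVP in the gas phase.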